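The forecaster could see the structures of the reactant and the product, the bonds that change, the level and the medium; it could see no number of the calculation. The reaction as drawn is `CCC/[C:4]([CH3:8])=[CH:9]/[C:5](C)=[N:1]/C>>CCC[C:4](=[CH2:8])/[CH:9]=[C:5](/C)[NH:1]C`.

Read from the left, the drawing shows a propyl chain and a methyl group on C4, with C8 as the carbon of that methyl group. C4 is double-bonded to C9, C9 is joined to C5, and C5 carries a methyl group and is double-bonded to N1, which bears a methyl group of its own. On the right, the former H8 stands on N1. The bond H8-C8 breaks and the bond H8-N1 forms. In the same step C8-C4 rises to a double bond, C9-C5 rises to a double bond, C4-C9 drops to a single bond and C5-N1 drops to a single bond. As drawn, from left to right, this step is a [1,5] sigmatropic shift of hydrogen from a methyl group, cis to the imine carbon and facing the lone pair of nitrogen, to the nitrogen of a 1-azadiene, giving a dienamine.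

What should such a step cost? The forecaster reasoned that nitrogen would receive the hydrogen more readily than a carbon would, because of its electronegativity and the strength of the new bond. It assumed that the propyl and methyl groups would play a spectator's part. The forecaster concluded with one figure for the free-energy barrier.

What should the transition state look like? The forecaster pictured the hydrogen roughly midway between C8 and N1. It expected H8-N1 to be the shorter of the two distances because the equilibrium bond from nitrogen to hydrogen would be the shorter one. It guessed one length for each bond. The forecaster judged that a reaction near thermoneutral should have a central transition state.

How long are the two bonds to hydrogen in the calculation? The calculation starts from an H8-C8 distance of 1.10 Å at the reactant end of the path. Then comes an H8-C8 distance of 1.39 Å at the transition state. The forecast of 1.40 Å for H8-C8 turned out 0.01 Å too long, which counts as a hit. On the nitrogen side stands an H8-N1 distance of 1.32 Å. The forecast of 1.33 Å for H8-N1 turned out 0.01 Å too long, which counts as a hit. The path ends with an H8-N1 distance of 1.02 Å at the product end of the path.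

How high is the climb? Unless something else is named, an energy here is a free energy (low modes after Grimme, 1 atm) at ωB97M-V/def2-TZVP on geometries from B3LYP-D3(BJ)/def2-SVP in the gas phase and a barrier is counted from the minimum at the reactant end of the path. The saddle point has a single imaginary frequency of 1763i cm-1. The path runs in one stage. The calculation puts the climb at a 25.4 kcal/mol barrier at ωB97M-V/def2-TZVP//B3LYP-D3(BJ)/def2-SVP in the gas phase, in free energy (low modes after Grimme, 1 atm), above the minimum at the reactant end of the path. The blind forecast of 32.0 kcal/mol for the barrier in free energy (low modes after Grimme, 1 atm) above the minimum at the reactant end of the path at ωB97M-V/def2-TZVP//B3LYP-D3(BJ)/def2-SVP in the gas phase turned out 6.6 kcal/mol too high. The far end of the path comes with a reaction energy of 5.6 kcal/mol at ωB97M-V/def2-TZVP//B3LYP-D3(BJ)/def2-SVP in the gas phase, in free energy (low modes after Grimme, 1 atm), between the minima at the two ends of the path. At this level and between these minima, the step lies further uphill than the forecaster's guess of a reaction near thermoneutral.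

What of the charges? The charges are IAO charges and the bond orders are of Wiberg's kind, in the IAO basis, at B3LYP-D3(BJ)/def2-SVP. The reactant end of the path has a charge of 0.16 e on H8 at the reactant end of the path, a charge of -0.39 e on C8 and a charge of -0.31 e on N1. The saddle point has a charge of 0.21 e on H8 at the transition state, a charge of -0.48 e on C8 and a charge of -0.28 e on N1.

How far have the bonds come at the saddle point? The two bonds to hydrogen show an H8-N1 bond order of 0.44 and an H8-C8 bond order of 0.45. The carbon framework shows a C8-C4 bond order of 1.30 and a C9-C5 bond order of 1.30. Next to them stand a C4-C9 bond order of 1.47 and a C5-N1 bond order of 1.51. H8-N1 stands at 50% of its change in bond order, and H8-C8 stands at 53% of its change in bond order. H8-C8 and H8-N1 are about equally far along at the transition state. On average the two forming and breaking bonds stand at 51% of their change in bond order at the transition state. The blind forecast that the transition state would be central holds: this is a central transition state.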